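Ring opening of a substituted cyclobutenone, notes for later. Both paths start from the same skeleton, drawn as `CC(C)(C)O[C:5]1=[CH:3][C:2](=O)[C@H:9]1C` for one path and `CC(C)(C)O[C:5]1=[CH:3][C:2](=O)[C@@H:9]1C` for the other; the two drawings differ only in the handedness at C9. They are mirror images, and either enantiomer can take either path. Reading the ring: four carbons, with C2 the carbonyl carbon, C3 the ring carbon bearing one hydrogen, C5 the carbon carrying the tert-butoxy group and joined to C3 by the ring double bond, and C9 the saturated carbon carrying the methyl group and one hydrogen.

The bond changes are the same on both paths. C2-C9 breaks, and that is the one bond drawn as breaking. C2-C3 rises to a double bond, and C2 becomes the central carbon of a ketene. C5-C9 rises to a double bond. C3-C5 drops to a single bond. The ring is gone, and an open chain remains with the tert-butoxy group still on C5 and the methyl group still on C9.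

The difference lies in the name of the alkene at C5-C9. The Z-alkene path is `CC(C)(C)O[C:5]1=[CH:3][C:2](=O)[C@H:9]1C>>CC(C)(C)O/[C:5](=[CH:9]\C)[CH:3]=[C:2]=O`, and the E-alkene path is `CC(C)(C)O[C:5]1=[CH:3][C:2](=O)[C@@H:9]1C>>CC(C)(C)O/[C:5](=[CH:9]/C)[CH:3]=[C:2]=O`. Three questions to keep open. How far has C2-C9 got at each transition state? How high is each barrier from the shared zero? Which path has the smaller barrier?

Take the breaking bond, path by path. Bond orders are Wiberg bond orders in the IAO basis, at B3LYP-D3(BJ)/def2-SVP. Start with the Z-alkene path. C2-C9 stands at 59% of its change in bond order at the Z-alkene transition state, and the Z-alkene transition state is central. Now the same bond on the E-alkene path. C2-C9 stands at 62% of its change in bond order at the E-alkene transition state, and the E-alkene transition state is late.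

On to the heights of the two saddle points. The setting, unless another is named: electronic energy, ωB97M-V/def2-TZVP//B3LYP-D3(BJ)/def2-SVP, the gas phase; a barrier is measured from the reactant at its lowest located minimum. For the two barriers, from the E-alkene path to the Z-alkene path the barrier in electronic energy above the reactant at its lowest located minimum at ωB97M-V/def2-TZVP//B3LYP-D3(BJ)/def2-SVP in the gas phase goes down by 3.4 kcal/mol, from 31.8 kcal/mol to 28.4 kcal/mol. On that gap, the Z-alkene path is favoured over the E-alkene path, of the paths computed.

What sets the two transition states apart? Does the breaking bond stand at a different point on each path? The share of its change in bond order that C2-C9 has made at the E-alkene transition state, 62%, and that at the Z-alkene transition state, 59%, are about the same.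

Then the open-chain ketene products. The Z-alkene path ends with a reaction energy of 7.9 kcal/mol in electronic energy between the reactant and the product, each at its lowest located minimum at ωB97M-V/def2-TZVP//B3LYP-D3(BJ)/def2-SVP in the gas phase on the Z-alkene path. The E-alkene path ends with a reaction energy of 8.9 kcal/mol in electronic energy between the reactant and the product, each at its lowest located minimum at ωB97M-V/def2-TZVP//B3LYP-D3(BJ)/def2-SVP in the gas phase on the E-alkene path.

Worth keeping beside the barrier gap: the barrier in electronic energy above the reactant at its lowest located minimum at B3LYP-D3(BJ)/def2-SVP in the gas phase on the Z-alkene path, 24.5 kcal/mol, is lower than that on the E-alkene path, 28.3 kcal/mol.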